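Let's start with what you can read straight off the drawing, before any number comes in. Here is the step as drawn: `COc1ccc([N:3]=[N+:7]=[N-:6])cc1.O=[N+]([O-])[CH:8]=[CH2:9]>>COc1ccc([N:3]2[N:7]=[N:6][CH2:9][C@H:8]2[N+](=O)[O-])cc1`. Take the azide on the left first. N3 carries the benzene ring, and that ring has a methoxy group at the position opposite N3. N7 stands in the middle of the three nitrogens with a formal positive charge, and N6 is the terminal nitrogen with a formal negative charge. Now the alkene. C8 carries the nitro group and one hydrogen, and C9 is a bare methylene end with two hydrogens. So each partner brings two reacting ends, and on the azide these are N3 and N6, the two outer nitrogens.

Join the ends as you see them in the product: N3-C8 forms, and N6-C9 forms. That places N3, with its benzene ring, directly on C8, the carbon that bears the nitro group, and it places N6 on the methylene end C9. N3-N7 drops to a single bond, and C8-C9 drops to a single bond. The product `COc1ccc(N2N=NC[C@H]2[N+](=O)[O-])cc1` holds a ring of five atoms. As drawn, from left to right, this step is a 1,3-dipolar cycloaddition of an azide to an alkene.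

You now need numbers, and two conventions come with them. Unless the sentence names something else, read every energy as electronic energy at B3LYP-D3(BJ)/def2-SVP in the gas phase and every barrier as measured from the complex of the two partners. The charges are IAO charges and the bond orders are of Wiberg's kind, in the IAO basis.

Now walk along the path from the reactant end, with your eye on C8 and C9 of the alkene and on N3 and N6 of the azide. Where does the transition state lie? 43% of the stretch of the path in which the bonds change lies before the transition state. Stay with N3-C8 and N6-C9 at this place: the point at 43% of the stretch of the path in which the bonds change has an electronic energy at B3LYP-D3(BJ)/def2-SVP in the gas phase of 16.1 kcal/mol above the complex of the two partners, with 2.20 Å for N3-C8 (bond order 0.29), 1.97 Å for N6-C9 (0.46).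

How high is that climb, then? The calculation gives a barrier of 16.1 kcal/mol above the complex of the two partners, in electronic energy at B3LYP-D3(BJ)/def2-SVP in the gas phase. Right beside it stands a barrier of 20.4 kcal/mol above the complex of the two partners, in electronic energy at ωB97M-V/def2-TZVP//B3LYP-D3(BJ)/def2-SVP in the gas phase.

Is this transition state early or late? Early or late is judged here by the bond orders: on average the two forming bonds have come 37% of their way at the transition state (early under 40%, late over 60%), which makes it early; the place on the way, in per cent of the stretch, is a second measure.

Do N3-C8 and N6-C9 change together, or one after the other? Along the path N3-C8 lags behind N6-C9. You can mark each bond on the stretch: N6-C9 is half changed at 45% of the stretch of the path in which the bonds change, and N3-C8 is half changed at 64% of that stretch. Along the path the bonds change in one stage.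

Then return to N3-C8 and N6-C9: the point at 73% of the stretch of the path in which the bonds change has an electronic energy at B3LYP-D3(BJ)/def2-SVP in the gas phase of 4.2 kcal/mol above the complex of the two partners, with 1.90 Å for N3-C8 (bond order 0.63), 1.58 Å for N6-C9 (0.88). The path goes on beyond the point at 73% of that stretch: the energy there is still 25.7 kcal/mol above the minimum at the product end of the path. The step has a reaction energy that comes to -21.5 kcal/mol between the minima at the two ends of the path, in electronic energy at B3LYP-D3(BJ)/def2-SVP in the gas phase.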